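The bond that has to be made in `COC(=O)C[N+:6]([CH-:1][CH:3]=[CH2:9])=[CH2:8]>>COC(=O)C[N:6]1[CH:1]=[CH:3][CH2:9][CH2:8]1` is C8-C9, and none has to break outright. N6-C8 drops to a single bond, C3-C9 drops to a single bond, and C1-C3 rises to a double bond. The formal plus charge on N6 and the formal minus charge on C1 are gone in the product. That product carries a five-membered ring, with the ester group attached through a methylene to the nitrogen. The step drawn here, read from left to right, is a 1,5-electrocyclisation of a C-vinyl azomethine ylide.

Two questions stand open. How high is the saddle point between these two structures, and is that height one number or several? The bare electronic energy is the place to start. Unless something else is named, an energy here is an electronic energy at ωB97M-V/def2-TZVP on geometries from B3LYP-D3(BJ)/def2-SVP in the gas phase, and a barrier is counted from the reactant at its lowest located minimum. Counted that way, the ring closure meets a barrier of 9.5 kcal/mol in electronic energy above the reactant at its lowest located minimum at ωB97M-V/def2-TZVP//B3LYP-D3(BJ)/def2-SVP in the gas phase.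

What happens to that height once the vibrations enter at their lowest level? The next kind of energy carries the zero-point term, and here the step has a barrier of 9.5 kcal/mol in electronic energy with zero-point energy above the reactant at its lowest located minimum at ωB97M-V/def2-TZVP//B3LYP-D3(BJ)/def2-SVP in the gas phase. Going from electronic energy to electronic energy with zero-point energy at B3LYP-D3(BJ)/def2-SVP in the gas phase moves the barrier, counted from the reactant at its lowest located minimum, by 0.0 kcal/mol, which counts as about the same.

Where does the saddle point stand in enthalpy? The step shows a barrier of 8.8 kcal/mol in enthalpy above the reactant at its lowest located minimum at ωB97M-V/def2-TZVP//B3LYP-D3(BJ)/def2-SVP in the gas phase.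

The quantity that enters the rate constant of a step is the difference between the transition state and the reactant once thermal and entropy terms are counted at a given temperature and pressure. In these terms the saddle point stands at a barrier of 10.4 kcal/mol in free energy (harmonic, 1 atm) above the reactant at its lowest located minimum at ωB97M-V/def2-TZVP//B3LYP-D3(BJ)/def2-SVP in the gas phase. Going from electronic energy to free energy (harmonic, 1 atm) at B3LYP-D3(BJ)/def2-SVP in the gas phase moves the barrier, counted from the reactant at its lowest located minimum, by 0.9 kcal/mol, which counts as about the same.

What do the two remaining choices do to that figure? One is the standard state, and the same saddle point has a barrier of 10.4 kcal/mol in free energy (harmonic, 1 M) above the reactant at its lowest located minimum at ωB97M-V/def2-TZVP//B3LYP-D3(BJ)/def2-SVP in the gas phase. The other is the treatment of the low modes, which gives a barrier of 10.2 kcal/mol in free energy (low modes after Grimme, 1 atm) above the reactant at its lowest located minimum at ωB97M-V/def2-TZVP//B3LYP-D3(BJ)/def2-SVP in the gas phase. With both choices in place, the step has a barrier of 10.2 kcal/mol in free energy (low modes after Grimme, 1 M) above the reactant at its lowest located minimum at ωB97M-V/def2-TZVP//B3LYP-D3(BJ)/def2-SVP in the gas phase.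

Where does the step lead, once the ring is closed? The calculation finds a -45.6 kcal/mol reaction energy in electronic energy between the minima at the two ends of the path at ωB97M-V/def2-TZVP//B3LYP-D3(BJ)/def2-SVP in the gas phase. The step also has a -38.5 kcal/mol reaction energy in electronic energy between the minima at the two ends of the path at B3LYP-D3(BJ)/def2-SVP in the gas phase.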